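`c1cc([N:1]=[C:7]=[N:4]c2ccncc2)ccn1.[O:9]=[CH:8][OH:3]`

Which of N1-H3, C7-O9 and O3-H3 have to be made, and which broken, in `c1cc([N:1]=[C:7]=[N:4]c2ccncc2)ccn1.[O:9]=[CH:8][OH:3]>>c1cc([NH:1]/[C:7](=[N:4]/c2ccncc2)[O:9][CH:8]=[O:3])ccn1`? The step drawn here, read from left to right, is an addition of a carboxylic acid to a carbodiimide over a ring of six, giving the O-acylisourea. Start on the left of the arrow, where two molecules stand. The first is a carbodiimide whose nitrogens, N1 and N4, each carry a pyridine ring, bound through the carbon opposite the ring nitrogen. As drawn, its two ends are identical; the label N1 marks the end that receives H3. The second is formic acid, with O9 as its carbonyl oxygen and O3 as its hydroxyl oxygen, which holds H3. And on the right of the arrow? One molecule, in which C7 carries the acid's formyl group through oxygen. What is new there? N1-H3 forms, placing the acid's hydrogen on a carbodiimide nitrogen, and C7-O9 forms, the bond that links the two molecules. What is gone? O3-H3 breaks: two bonds form, one breaks. Now look at the bonds drawn double. N1-C7 drops to a single bond, O9-C8 drops to a single bond, and C8-O3 rises to a double bond. You see the two oxygens of the acid trade places in the drawing: O9, the carbonyl oxygen on the left, is the bridge between C8 and C7 on the right, and O3, the hydroxyl oxygen on the left, is the carbonyl oxygen of the formyl group. A reaction energy here is the product side's energy less the reactant side's, taken between the separate, relaxed molecules of the two sides; the class is one in which two molecules become one; a single level serves throughout, B3LYP-D3(BJ)/def2-SVP in the gas phase, for geometries and harmonic frequencies too. This step has an electronic reaction energy of -20.2 kcal/mol; with zero-point energy it stands at -17.2 kcal/mol: a correction of +3.0 kcal/mol. The correction is a change in zero-point energy, the energy that every vibration keeps even at absolute zero: one molecule made from two has more vibrations than the two had together. Taking every class together, over 30,156 computed steps in which two molecules become one, none larger than 28 non-hydrogen atoms, the corrections have their median at +4.5 kcal/mol; +3.4 kcal/mol to +5.6 kcal/mol holds four in five; so the rule by the count of molecules reads, for a step of no known class: its electronic reaction energy plus 4.5 kcal/mol, with 1.1 kcal/mol as the margin. That margin comes from the classes counted, most of them cycloadditions, and holds less often outside them. Among 71 counted steps of this class the median correction is +2.7 kcal/mol; +2.5 kcal/mol to +3.0 kcal/mol holds four in five; this step lies at the upper end of that range. Knowing the class sharpens the estimate: add 2.7 kcal/mol to the electronic reaction energy of a further step to reach the one with zero-point energy, margin 0.3 kcal/mol, and at least four in five of the counted corrections lie that near the median; such a margin covers the correction alone and says nothing of how accurate either reaction energy is. For this step the count of molecules alone leads to -15.7 kcal/mol, the calculation to -17.2 kcal/mol: a gap of 1.5 kcal/mol, outside the count's margin of 1.1 kcal/mol. Worked with the class's median, -20.2 kcal/mol plus 2.7 kcal/mol comes to -17.5 kcal/mol, which lies 0.3 kcal/mol from the computed -17.2 kcal/mol, inside the class's margin of 0.3 kcal/mol; here the class's rule comes nearer.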